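`C[C@:9]12[CH:4]=[CH:10][C@H:8]([C:11](=O)[O:3]1)[CH:6]=[C:5]2CO`

The methyl group sits on the bridgehead carbon C9, which is also bonded to the ring oxygen O3, to C4 and to C5. The hydroxymethyl group sits on C5, the neighbour of C9. The other bridgehead, C8, carries one hydrogen and is bonded to the carbonyl carbon C11, to C10 and to C6. The step as drawn is `C[C@:9]12[CH:4]=[CH:10][C@H:8]([C:11](=O)[O:3]1)[CH:6]=[C:5]2CO>>C[c:9]1[cH:4][cH:10][cH:8][cH:6][c:5]1CO.O=[C:11]=[O:3]`. The step drawn here, read from left to right, is a retro-Diels-Alder loss of carbon dioxide from the bicyclic adduct of a 2-pyrone and an alkyne. Two bonds break, C8-C11 and C9-O3. The atoms C11 and O3 leave in the carbon dioxide, and C4, C5, C6, C8, C9 and C10 stay as the six-membered ring of the benzene product.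

The forecaster reasoned that the new benzene ring and the carbon dioxide would supply a large driving force, and it expected the barrier to lie beneath that of a loss giving an ordinary diene. The forecaster expected C9-O3 to change before C8-C11. It reasoned that positive character at C9 could be delocalised over the methyl group and the adjacent alkene, whereas stretching C8-C11 would put charge on the carbonyl carbon. The forecaster concluded that no intermediate would form and that the path would run in one stage. The forecaster also argued that the bonds would need to lengthen considerably before the new ring could be felt, and it expected a central transition state.

Barriers are counted from the minimum at the reactant end of the path; unless something else is named they are given in electronic energy, in the gas phase, at B3LYP-D3(BJ)/def2-SVP. Bond orders are Wiberg bond orders in the IAO basis. The two bonds to watch are C8-C11 and C9-O3. At 2% of the stretch of the path in which the bonds change the electronic energy at B3LYP-D3(BJ)/def2-SVP in the gas phase is 3.5 kcal/mol above the minimum at the reactant end of the path, with C8-C11 at 1.57 Å (bond order 0.88), C9-O3 at 1.61 Å (0.78).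

Where does the transition state lie? The transition state comes at 34% of the stretch of the path in which the bonds change. The blind forecast that the transition state would be central does not hold: the two breaking bonds have made 38% of their change in bond order at the transition state, on average: by that measure (under 40% early, over 60% late) it is early; where it lies on the way, in per cent of the stretch, is another measure.

The climb comes out as a 16.9 kcal/mol barrier in electronic energy above the minimum at the reactant end of the path at ωB97M-V/def2-TZVP//B3LYP-D3(BJ)/def2-SVP in the gas phase. Beside it stands an 11.9 kcal/mol barrier in electronic energy above the minimum at the reactant end of the path at B3LYP-D3(BJ)/def2-SVP in the gas phase. The blind forecast of 22.0 kcal/mol for the barrier in electronic energy above the minimum at the reactant end of the path at B3LYP-D3(BJ)/def2-SVP in the gas phase lies 10.1 kcal/mol over the calculated value.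

Do C9-O3 and C8-C11 change together or one after the other? The blind forecast that C9-O3 would change before C8-C11 along the path holds: along the path C9-O3 changes before C8-C11. In the calculation, C9-O3 reaches half of its change at 34% of the stretch of the path in which the bonds change, while C8-C11 reaches half of its change at 52% of that stretch. As for the shape of the path, the blind forecast that the path would run in one stage holds: along the path the bonds change in one stage.

The next look goes to C11 and O3, the atoms that leave as carbon dioxide. At 75% of the stretch of the path in which the bonds change the electronic energy at B3LYP-D3(BJ)/def2-SVP in the gas phase is 7.3 kcal/mol below the minimum at the reactant end of the path, with C8-C11 at 2.13 Å (bond order 0.21), C9-O3 at 2.24 Å (0.07). The point at 75% of that stretch is not the path's end: its energy stands 44.6 kcal/mol above the minimum at the product end of the path. The calculation gives a -51.9 kcal/mol reaction energy in electronic energy between the minima at the two ends of the path at B3LYP-D3(BJ)/def2-SVP in the gas phase. This step's reaction energy is better taken from ωB97M-V/def2-TZVP, which on the same geometries gives -44.8 kcal/mol.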